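`COC(=O)C[C:5]#[N+:4][N-:1]/[C:2](OC)=[N:3]/C`

C5-N3 is the one bond to be made, and no pair of atoms has to part, in `COC(=O)C[C:5]#[N+:4][N-:1]/[C:2](OC)=[N:3]/C>>COC(=O)C[c:5]1[n:3](C)[c:2](OC)[n:1][n:4]1`. As drawn, from left to right, this step is a ring closure of an N-imidoyl nitrile imine to a 4H-1,2,4-triazole. The reactant is an open chain with two formal charges: N4 carries the positive one and N1 the negative one, and these two nitrogens are bonded to each other. C5 is the carbon of the triple bond to N4, and its other bond goes to a methylene group, which links it to the methyl ester. N1 is bonded to C2, which bears a methoxy group and is joined by a double bond to N3. N3 bears a methyl group. In the product, C5-N3 closes a neutral five-membered ring of C5, N4, N1, C2 and N3. C5-N4 is a double bond there, N1-C2 rises to a double bond, and C2-N3 drops to a single bond. N3 now holds three single bonds, to C5, to C2 and to its methyl group. One level throughout, B3LYP-D3(BJ)/def2-SVP, gas phase, geometries and harmonic frequencies included; in this class one molecule passes through the saddle point; each barrier is taken from the reactant at its lowest located minimum. To the electronic barrier is added the change in zero-point energy, the energy that a molecule's vibrations keep even at absolute zero. This step shows 4.5 kcal/mol as electronic barrier and 4.2 kcal/mol with zero-point energy, hence a correction of -0.3 kcal/mol. Four in five corrections among 65 counted steps of this class fall between -0.6 kcal/mol and -0.4 kcal/mol; the median is -0.5 kcal/mol; the step told here lies over that range. On a further step of the class take 0.5 kcal/mol off the electronic barrier and keep a margin of 0.1 kcal/mol: that held in at least four of five counted steps. Checked on this step itself: 4.0 kcal/mol from the rule, 4.2 kcal/mol from the calculation, a distance of 0.2 kcal/mol, outside the margin.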